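The diene `[CH2:4]=[CH:3][CH:5]=[CH2:6]` carries only hydrogen atoms on its four carbons, and both of its ends, C4 and C6, are methylene groups. The alkene partner `C[C:7]([N+](=O)[O-])=[CH2:8]` is unsymmetrical. Its carbon C7 bears a methyl group and a nitro group, whereas C8 is a plain methylene end. In the cycloaddition `[CH2:4]=[CH:3][CH:5]=[CH2:6].C[C:7]([N+](=O)[O-])=[CH2:8]>>C[C@:7]1([N+](=O)[O-])[CH2:6][CH:5]=[CH:3][CH2:4][CH2:8]1` two new bonds form, C4-C8 and C6-C7. Within the diene, C4-C3 drops to a single bond and C5-C6 drops to a single bond, while C3-C5 rises to a double bond. In the alkene partner, C8-C7 drops to a single bond. The product `C[C@:7]1([N+](=O)[O-])[CH2:6][CH:5]=[CH:3][CH2:4][CH2:8]1` is a six-membered carbocycle with one double bond, and its ring carbon C7 has four carbon or nitrogen neighbours and no hydrogen.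

The fork lies in the approach of the two molecules and leaves the list of bonds untouched. The reacting atoms form a ring of six atoms at either transition state, and the two arrangements go by the names exo and endo. Both end in the same product as drawn.

From the structures alone, one would expect the two substituents on C7 to decide between the arrangements. The forecaster reasoned that one of the two groups must always take the endo position, so that the choice would be between the nitro group and the methyl group in that place. The forecaster thought that a methyl group there would be repelled by nearby hydrogens of the diene. It reasoned that a nitro group would need little room in that region and could add a weak attraction to the diene's developing double bond. The forecaster judged that with an unsubstituted diene this attraction would be slight. The forecaster expected that the endo path would have the lower barrier, by a narrow margin.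

A convention for the energies comes next: unless something else is named, an energy here is an electronic energy at ωB97M-V/def2-TZVP on geometries from B3LYP-D3(BJ)/def2-SVP in the gas phase, and a barrier is counted from the separated molecules. On the two barriers, the blind forecast that the endo path would have the lower barrier does not hold: the barrier in electronic energy above the separated molecules at ωB97M-V/def2-TZVP//B3LYP-D3(BJ)/def2-SVP in the gas phase on the endo path, 17.3 kcal/mol, and that on the exo path, 17.8 kcal/mol, are about the same. For the gap itself, the barrier in electronic energy above the separated molecules at ωB97M-V/def2-TZVP//B3LYP-D3(BJ)/def2-SVP in the gas phase of the exo path and that of the endo path lie 0.5 kcal/mol apart, which counts as about the same. As a verdict on the fork, the endo path and the exo path lie too close to name a winner.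

The energy released on ring closure is the next quantity, and the reaction energy in electronic energy between the separate, relaxed molecules of the two sides at ωB97M-V/def2-TZVP//B3LYP-D3(BJ)/def2-SVP in the gas phase on the endo path, -49.7 kcal/mol, and that on the exo path, -49.7 kcal/mol, are about the same.

What remains is the shape of the two saddle points, read through the bonds that change. Throughout, bond orders are Wiberg bond orders in the IAO basis, at B3LYP-D3(BJ)/def2-SVP. As to position along the path, the transition state is early in both paths. The two forming bonds differ in what they join: C4-C8 links two methylene ends, and C6-C7 links a methylene end to the substituted carbon. In the calculation, C4-C8 is further along than C6-C7 at the exo transition state. Likewise, at the endo transition state, C6-C7 is less advanced than C4-C8. Set side by side, the two paths are about the same in the mean share of their change in bond order that the two forming bonds have made, the share of its change in bond order that C4-C8 has made, the share of its change in bond order that C6-C7 has made and the synchronicity, all at the transition state.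

A final look goes to the level at which the geometries themselves were optimised, where the barrier in electronic energy above the separated molecules at B3LYP-D3(BJ)/def2-SVP in the gas phase on the endo path, 10.2 kcal/mol, and that on the exo path, 10.6 kcal/mol, are about the same.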